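`COc1c[n:8][c:4]([N:3]=[N+:6]=[N-:5])s1`

The bonds to be made and broken run among five labelled atoms, N8, C4, N3, N6 and N5, in `COc1c[n:8][c:4]([N:3]=[N+:6]=[N-:5])s1>>COc1c[n:8]2[c:4](s1)[n:3][n:6][n:5]2`. The step drawn here, read from left to right, is an azide-tetrazole ring closure.

What is the starting molecule? The reactant `COc1c[n:8][c:4]([N:3]=[N+:6]=[N-:5])s1` has a single five-membered ring, built from three carbons, one nitrogen and one sulfur. An open chain of three nitrogens hangs from this ring. The formal charges of the reactant lie in that chain: N6 bears the plus and N5 bears the minus.

What does the step end in? The product `COc1cn2nnnc2s1` has two five-membered rings that share one bond. The old ring keeps its carbons, its nitrogen and its sulfur. The new ring has four nitrogens and one carbon. The product, as drawn, carries no formal charges.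

Which bond is new? N8-N5 forms. The ring nitrogen N8 takes up N5, the end atom of the chain, and these two atoms are unbonded in the reactant. This new bond closes the second ring, and N8-C4 becomes the edge shared by both rings.

Which bond is lost? No connection between two atoms is lost in this step: each neighbour that an atom has in the reactant is still its neighbour in the product. What changes elsewhere is bond order. C4-N3 is drawn as a single bond in the reactant and gains double-bond character. N8-C4 is a double bond of the ring in the reactant and drops to a single bond, as does the N3-N6 double bond of the chain. N6-N5 links the middle atom of the chain to its end atom in both structures.

What sits on the reacting atoms? C4 bears the azide chain through N3, and it is bonded to the ring sulfur and to N8. N8 has one further neighbour, a ring carbon that carries a hydrogen. That carbon is joined to the ring carbon bearing the methoxy group, which is itself bonded to the sulfur. The methoxy group therefore stands on none of the labelled atoms, and N5 carries no group at all.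

At B3LYP-D3(BJ)/def2-SVP in the gas phase: electronic energies, counted from the minimum at the reactant end of the path; a bond's progress is the share made of its change in Wiberg bond order between the path's two ends. 23.5 kcal/mol is the barrier, +5.1 kcal/mol the reaction energy. The saddle point has N8-N5 at 1.95 Å (bond order 0.48).

At the saddle point the forming bond has come 39% of its way; its class, 382 steps computed alike, has a median of 36%, with eight of ten from 23% to 39%: this step lies at the upper edge of that span. Up to a reaction energy of +0.9 kcal/mol, their median, these steps make up the half with the lower reaction energies, with saddle points at a median of 25%; the other half at 38%: in this class the bonds have come less far at the saddle points of the steps with the lower reaction energies; this step is of the half with the higher reaction energies. Its class beside two others computed alike, in the order of their median reaction energies; each gives that median and the median of how far the bonds have come at the saddle points: a 1,3-dipolar cycloaddition of an azimine to an alkyne, 158 steps: -51.5 kcal/mol, 30%; a 4 pi electrocyclic ring closure of a pentadienyl cation, 43 steps: -19.5 kcal/mol, 29%; this step's class, 382 steps: +0.9 kcal/mol, 36%. This step's reaction energy is better taken from ωB97M-V/def2-TZVP, which on the same geometries gives -2.4 kcal/mol. Whether the step is uphill or downhill therefore depends on the level. At ωB97M-V/def2-TZVP the median reaction energy for this step's class would be about -5 kcal/mol in place of +0.9 kcal/mol, so over half of the steps counted for it are downhill, not uphill.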